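What can be read off the drawing alone? The reactant `CC[C:8](N)([N:1]=[C:9]=O)[C:2](=O)O` has a carbon, C8, that bears four different groups: an ethyl group, an amino group, the carboxyl carbon C2 and the isocyanate nitrogen N1. N1 is doubly bonded to C9, and C9 carries its own oxygen. In the product `CC/[C:8](N)=[N:1]\[C:9](=O)[C:2](=O)O` the carboxyl group sits on C9. C2-C8 breaks and C2-C9 forms, while C8-N1 rises to a double bond and C9-N1 drops to a single bond. The reacting atoms C2, C8, N1 and C9 make up a ring of four atoms at the transition state.

What would somebody make of this who had only the drawing? The forecaster reasoned that the amino group on C8 would help to release C2. It thought that C9 would pull on the migrating carbon across the short link through N1. The forecaster judged the carboxyl carbon to be a reluctant migrator, and it expected the small ring to add to the cost. It reasoned that push and pull should still keep the barrier below that of an unassisted shift. The forecaster argued that C2 would have to be partly bonded to both partners at the saddle point. From that it expected the two bonds to change together, the transition state to be central, and the path to run in one stage.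

Before any number can be trusted, its terms have to be known. On the energies, barriers are counted from the minimum at the reactant end of the path; unless something else is named they are given in electronic energy, in the gas phase, at B3LYP-D3(BJ)/def2-SVP. On the bonds, by bond order is meant the Wiberg bond order in the IAO basis, by charge the IAO charge.

Now along the path from the reactant end. What has to be known at a point near the start of the stretch is where C2 stands between its two partners and what that position costs: at 25% of the stretch of the path in which the bonds change the electronic energy at B3LYP-D3(BJ)/def2-SVP in the gas phase is 37.0 kcal/mol above the minimum at the reactant end of the path, with C2-C9 at 2.39 Å (bond order 0.03), C2-C8 at 1.97 Å (0.64).

The next question is how high the top is. For the saddle point the calculation gives a barrier of 56.5 kcal/mol in electronic energy above the minimum at the reactant end of the path at B3LYP-D3(BJ)/def2-SVP in the gas phase. Does a second method on the same geometry say something else? There the result is a barrier of 57.2 kcal/mol in electronic energy above the minimum at the reactant end of the path at ωB97M-V/def2-TZVP//B3LYP-D3(BJ)/def2-SVP in the gas phase. As to the height, the blind forecast of 33.0 kcal/mol for the barrier in electronic energy above the minimum at the reactant end of the path at B3LYP-D3(BJ)/def2-SVP in the gas phase came out 23.5 kcal/mol too low.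

Where on the stretch does that top lie? The transition state lies at 58% of the stretch of the path in which the bonds change. On its position, the blind forecast that the transition state would be central holds: judged by how far the bond changes have come, the transition state is central.

What is there to look at beyond the top? Again the two distances from C2, now close to the product end of the stretch: at 96% of the stretch of the path in which the bonds change the electronic energy at B3LYP-D3(BJ)/def2-SVP in the gas phase is 35.1 kcal/mol above the minimum at the reactant end of the path, with C2-C9 at 1.74 Å (bond order 0.75), C2-C8 at 2.48 Å (0.01).

Is there any rest on the way between the two ends? The blind forecast that the path would run in one stage holds: the path runs in one stage.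

One question remains, the sequence of the two bonds at C2. The computed markers are these: C2-C8 reaches half of its change at 44% of the stretch of the path in which the bonds change, and C2-C9 reaches half of its change at 66% of that stretch. Regarding that sequence, the blind forecast that the two bonds would change together along the path is one that the numbers lean against: they put the breaking of C2-C8 ahead of the forming of C2-C9, though not by enough on every measure for a firm call.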